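In `C=C[C:5]#[N+:4][O-:8].FC(F)(F)[N:1]=[CH2:6]>>C=C[C:5]1=[N:4][O:8][CH2:6][N:1]1C(F)(F)F`, two bonds have to be made, C5-N1 and O8-C6, and none has to be broken outright. As drawn, from left to right, this step is a 1,3-dipolar cycloaddition of a nitrile oxide to an imine. Partner A is `C=C[C:5]#[N+:4][O-:8]`, which bears N4, C5 and O8, and partner B is `[CH2:6]=[N:1]C(F)(F)F`, which bears N1 and C6.

What else changes in the drawing? N1-C6 drops to a single bond, and the triple bond C5-N4 ends as a double bond. Next, the company on the reacting atoms: C5 bears a vinyl group, N1 bears the trifluoromethyl group, and C6 is a methylene end. In partner A, N4 carries the formal positive charge and O8 the formal negative one. The product holds a five-membered ring.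

A sceptic needs to know several things before saying anything about this step. How long are the two new contacts at the saddle point? The optimised structure has C5-N1 at 2.13 Å and O8-C6 at 2.12 Å at the transition state. In the closed ring, the calculation has a C5-N1 distance of 1.44 Å at the product end of the path and an O8-C6 distance of 1.43 Å.

Distances alone leave the question of bonding open. Bond orders are Wiberg bond orders in the IAO basis and charges are IAO charges, at B3LYP-D3(BJ)/def2-SVP. Which of the two new bonds has come further? The saddle point carries a C5-N1 bond order of 0.29 at the transition state and an O8-C6 bond order of 0.30. O8-C6 and C5-N1 are about equally far along at the transition state. And the old bonds? Here the calculation has a C5-N4 bond order of 2.08 at the transition state and an N1-C6 bond order of 1.60.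

Where on the whole path does this point lie? On average the two forming bonds stand at 29% of their change in bond order, and the saddle point is early. Does an intermediate wait beyond it? The path has a single stage.

Does charge pass between the partners, and in which direction? Partner A has given up 0.05 e of charge at the transition state, and partner B has taken up 0.05 e of charge at the transition state.

Now the energies: what follows is electronic energy at ωB97M-V/def2-TZVP on geometries from B3LYP-D3(BJ)/def2-SVP in the gas phase, with each barrier counted from the complex of the two partners, wherever nothing else is named. How high is the climb? The calculation arrives at a 14.8 kcal/mol barrier at ωB97M-V/def2-TZVP//B3LYP-D3(BJ)/def2-SVP in the gas phase, in electronic energy, above the complex of the two partners.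

What does it cost to bend each partner into shape? The electronic distortion energy of partner B at B3LYP-D3(BJ)/def2-SVP in the gas phase, 4.7 kcal/mol, is smaller than that of partner A, 20.6 kcal/mol. Against that cost stands an electronic interaction energy of -20.1 kcal/mol between the two distorted partners at the transition state at B3LYP-D3(BJ)/def2-SVP in the gas phase.

Where does the step end, once the ring is closed? The path finishes with a -37.5 kcal/mol reaction energy at ωB97M-V/def2-TZVP//B3LYP-D3(BJ)/def2-SVP in the gas phase, in electronic energy, between the minima at the two ends of the path.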